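The ring of atoms in which the bonds change is to be read from the reaction as drawn: `Cl[C:4](=[CH2:3])[CH:9]=[O:1].C1C[CH:8]=[CH:6]O1>>Cl[C:4]1=[CH:9][O:1][C@@H:8]2CCO[C@@H:6]2[CH2:3]1`. As drawn, from left to right, this step is a hetero-Diels-Alder reaction of a heterodiene with an alkene.

The heterodiene is `[CH2:3]=[C:4](Cl)[CH:9]=[O:1]`, an unsaturated aldehyde. Its chain of four reacting atoms runs from the terminal methylene carbon C3 through C4 and the aldehyde carbon C9 to the carbonyl oxygen O1. The alkene is `[CH:8]1=[CH:6]OCC1`, a five-membered ring that holds one oxygen atom and the carbon-carbon double bond C6-C8. At the saddle point these six atoms, O1, C9, C4, C3, C6 and C8, form the ring of the reacting atoms, and the shape of the transition state is exo.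

Two bonds form between the partners. C3-C6 forms, joining the methylene end of the heterodiene to the alkene carbon that carries the ring oxygen. O1-C8 forms, joining the carbonyl oxygen to the other alkene carbon. Within the heterodiene, C4-C9 rises to a double bond, while C3-C4 drops to a single bond and C9-O1 drops to a single bond. In the alkene, C6-C8 drops to a single bond. All four of these bonds remain in the product with a changed order.

The groups at the reacting atoms are few. C4 bears the chlorine atom, and C9 bears one hydrogen. C3 bears two hydrogens and no other group. C6 bears one hydrogen and is bonded directly to the ring oxygen of the alkene. C8 bears one hydrogen and is bonded to a ring methylene group.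

The product is `Cl[C:4]1=[CH:9][O:1][C@@H:8]2CCO[C@@H:6]2[CH2:3]1`. Its new six-membered ring runs through O1, C9, C4, C3, C6 and C8, holds one oxygen atom, and shares the C6-C8 bond with the five-membered ring of the alkene. The chlorine atom stays on C4, now a carbon of the ring's double bond, and O1 stands on C9 at the other end of that double bond. C3 is a ring methylene group between C4 and C6. C6 and C8 are drawn as stereocentres, each with one hydrogen, and each carries an oxygen atom.

A path was followed from the saddle point down to both ends. How far have C3-C6 and O1-C8 come at the saddle point?

Energies are electronic, at B3LYP-D3(BJ)/def2-SVP in the gas phase, counted from the complex of the two partners; how far a bond has come means the share made of its change in Wiberg bond order between the path's two ends. 25.5 kcal/mol up to the saddle point, -23.4 kcal/mol from end to end of the path. The saddle point has C3-C6 at 2.04 Å (bond order 0.46) and O1-C8 at 2.16 Å (bond order 0.30). At the saddle point the two forming bonds have come 39% of their way on the mean; its class, 165 steps computed alike, has a median of 35%, with eight of ten from 28% to 42%: this step lies inside that span. Of these steps the half with a reaction energy of -29.0 kcal/mol or under has its saddle points at a median of 30%, the other half at 39%: in this class the bonds have come less far at the saddle points of the more downhill steps; this step is of the less downhill half. Three classes, computed alike and ordered by their median reaction energies, each with that median and, behind it, the median of how far the bonds have come at its saddle points: a 1,3-dipolar cycloaddition of an azomethine ylide to an alkene, 258 steps: -43.0 kcal/mol, 27%; this step's class, 165 steps: -29.0 kcal/mol, 35%; a [1,5]-sigmatropic shift of a silyl group around a cyclopentadiene ring, 152 steps: +1.4 kcal/mol, 51%. Of every 100 steps of this step's class 63 have the bond in C3-C6's place further along at the saddle point, 0 the one in O1-C8's place, and in 37 the two are level or no call can be made; in this step C3-C6 is the further along.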